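Start with what the forecaster could see, and what it could not. It saw the two drawn molecules, the list of bonds that change, and the method to be used. It saw none of the calculation's numbers. You are in the same position for a moment, so look at the structures. Partner A is `[CH:4]#[N+:7][CH2-:8]`, which bears C4, N7 and C8, and partner B is `[CH2:2]=[CH:1]C(=O)C1CC1`, which bears C1 and C2. The whole change reads `[CH:4]#[N+:7][CH2-:8].O=C(C1CC1)[CH:1]=[CH2:2]>>O=C(C1CC1)[C@@H:1]1[CH2:8][N:7]=[CH:4][CH2:2]1`. C4 and C8 are the two carbon ends of the three-atom chain, with N7 between them. C1 bears the ketone group with its cyclopropyl ring, and C2 is the methylene end of the alkene. C4-C2 forms and C8-C1 forms, and so a five-membered ring closes.

How did the forecaster reason from there? The forecaster pictured the chain as rich in electrons and the alkene as poor in them, so it expected a small orbital gap and a low barrier. It reasoned that the chain reaches out easily, so both new bonds should still be long at the saddle point. Neither partner would have changed much in shape by then, and the transition state should therefore be early. The forecaster thought that the ketone pulls on C2, so the bond to C2 should be the more advanced of the two. The bond to the carbon bearing the ketone group was expected to lag and to be considerably longer.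

Now to the calculation, which located the saddle point with the ketone's carbonyl group s-cis to the reacting double bond. What do the two new bonds look like there? Take the bond to the methylene end: the optimised structure has C4-C2 at 2.32 Å at the transition state. The forecast of 2.22 Å for C4-C2 came out 0.10 Å too short, which counts as a hit. The other contact appears as C8-C1 at 2.78 Å. On that distance, the forecast of 2.60 Å for C8-C1 came out 0.18 Å too short.

Distances are one view, and the electrons are another. One convention is needed here: the charges are IAO charges and the bond orders are of Wiberg's kind, in the IAO basis, at B3LYP-D3(BJ)/def2-SVP. How far have the bonds come? In those terms C4-C2 has made 22% of its change in bond order at the transition state, and C8-C1 has made 11% of its change in bond order. Averaged, the two forming bonds have made 17% of their change in bond order on average. Has charge moved between the molecules? It has: partner A has given up 0.19 e of charge at the transition state. As for the place of the saddle point on the path, the blind forecast that the transition state would be early holds: the transition state is early.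

That leaves the height of the climb. You need to know what is being counted, and from where: unless something else is named, an energy here is an electronic energy at ωB97M-V/def2-TZVP on geometries from B3LYP-D3(BJ)/def2-SVP in the gas phase, and a barrier is counted from the complex of the two partners. For this step the computation yields a barrier of 3.2 kcal/mol in electronic energy above the complex of the two partners at ωB97M-V/def2-TZVP//B3LYP-D3(BJ)/def2-SVP in the gas phase. The blind forecast of 7.0 kcal/mol for the barrier in electronic energy above the complex of the two partners at ωB97M-V/def2-TZVP//B3LYP-D3(BJ)/def2-SVP in the gas phase came out 3.8 kcal/mol too high.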